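The first reaction is `O=[CH:9]O.C[C:11](N)=[O:7]>>C[CH:11](N)[O:7][C:9](=O)O`, and the second reaction is `C[C:2](O)=[O:10].C/[CH:1]=[CH:12]\N>>C[C:2]1(O)[O:10][CH:1](C)[CH:12]1N`. When formic acid adds its carbon-hydrogen bond across the carbonyl of acetamide, and when the carbonyl of acetic acid adds across the double bond of an enamine, which of the two has the higher free-energy barrier, and how far apart do the two stand?

Start with formic acid. Its carbon, C9, carries a double-bonded oxygen, a hydroxyl group and one hydrogen, H9. Acetamide brings a carbonyl carbon, C11, bonded to a methyl group, an amino group and the carbonyl oxygen O7. Now read across the arrow. C11-H9 forms and O7-C9 forms. C9-H9 breaks, and C11-O7 drops to a single bond, all in the same step. In plain terms, the formyl hydrogen ends up on the amide carbon and the amide oxygen ends up on the formyl carbon. What was an amide is gone. C11 now holds four different groups: the methyl group, the amino group, the former H9 and O7. C9 has swapped H9 for O7, and with its double-bonded oxygen and its hydroxyl group it is now the carbon of a carbonate. The product is an open chain with no ring in it, and O7 is the link between the carbonate carbon and the carbon that bears nitrogen. At the saddle point the reacting atoms form a ring of four atoms: C9, H9, C11 and O7. The hydrogens on the methyl group, on nitrogen and on the hydroxyl group take no part in any of these changes.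

Acetic acid carries a methyl group on its carbonyl carbon, C2, beside a hydroxyl group and the carbonyl oxygen O10. The other reagent is an enamine with a double bond between C1 and C12. C1 bears a methyl group, C12 bears an amino group, each of these carbons keeps one hydrogen, and the drawing puts the methyl group and the amino group on the same side of the double bond. C2-C12 forms and O10-C1 forms. C12-C1 drops to a single bond, and C2-O10 drops to a single bond. No bond in the drawing breaks outright. The product is a ring of four atoms, an oxetane, made of C2, O10, C1 and C12. C2 ends up holding its methyl group, its hydroxyl group, O10 and C12. The amino group stays on C12 and the methyl group stays on C1, both now on a saturated ring carbon. At the saddle point the reacting atoms again form a ring of four atoms, and they are the same four that end up in the oxetane.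

Put the drawings next to each other and some things line up. Each drawing has a carboxylic acid on the left and an amino group on the left. Each one turns a carbon-oxygen double bond into a single bond, and in each a carbonyl oxygen takes on a new bond to carbon. Each forms two bonds. They part ways in what those bonds are. The formic acid reaction makes a new carbon-hydrogen bond and a new carbon-oxygen bond, and it breaks a carbon-hydrogen bond. The enamine reaction makes a new carbon-carbon bond and a new carbon-oxygen bond. One ends in an open chain, the other in a ring. In the formic acid reaction the acid keeps its carbonyl and the amide gives up its own; in the enamine reaction it is the carbonyl of the acid that opens.

Laid next to each other, in the first reaction a hydrogen is among the atoms whose bonds form or break, in the second reaction none is; both start from two molecules and end as one; the two are paired because their electronic barriers lie within 5.0 kcal/mol, their heavy atoms within three, they share no molecule and are not of one class. H9 starts on a carbon that carries two oxygens and ends on a carbon that carries one oxygen and one nitrogen. In the enamine reaction, the hydrogens on C1 and C12 stay on those carbons.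

Each barrier is counted from the separated molecules; all stand at ωB97M-V/def2-TZVP on geometries from B3LYP-D3(BJ)/def2-SVP in the gas phase. Zero-point and thermal terms come from a frequency calculation at B3LYP-D3(BJ)/def2-SVP, at 298.15 K.

For the first reaction, in kcal/mol: 63.4 in electronic energy, 63.2 with zero-point energy, 62.0 as an enthalpy, 76.2 as a free energy (harmonic, 1 atm), 74.1 as a free energy (low modes after Grimme, 1 M). The barrier of the second reaction, kind by kind, in kcal/mol: 63.8 (electronic energy), 64.4 (with zero-point energy), 63.5 (enthalpy), 77.8 (free energy, harmonic, 1 atm), 75.8 (free energy, low modes after Grimme, 1 M).

From 1 atm to 1 M both free-energy barriers fall by 1.9 kcal/mol at 298.15 K (RT ln 24.46): in each reaction two molecules become one saddle point. The low modes' treatment after Grimme moves the first reaction's barrier by -0.2 and the second's by -0.1 kcal/mol in the last step, apart from the standard state.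

The two barriers, within 1.0 kcal/mol of each other in electronic energy, lie 1.7 kcal/mol apart in free energy (low modes after Grimme, 1 M), the second reaction's the higher. Step by step, the first reaction's barrier less the second's changes by -0.8 with zero-point energy, by -0.3 on the way to enthalpy, by -0.1 on the way to free energy and by -0.1 kcal/mol in the last step: together -1.3 kcal/mol, from -0.4 kcal/mol in electronic energy to -1.7 kcal/mol in free energy (low modes after Grimme, 1 M); a plus raises the first reaction's barrier against the second's. No other step moves the gap as far as zero-point energy does; among pairs of this kind (a hydrogen at the changing bonds in one reaction alone; both from two molecules to one) chosen as this one is, computed alike, in which one step leads at all, it is that step in 57 of every 100. Zero-point energy shifts the first reaction's barrier by -0.2 and the second reaction's by +0.6 kcal/mol; the lower of the two steps is the first reaction's.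

C9-H9 is the carbon-hydrogen bond of formic acid, sitting on the carbon that also carries the hydroxyl group and the double-bonded oxygen. Before anything changes the first reaction has seven bonds to hydrogen as drawn, the second eleven. The first reaction has seven modes above 2,500 cm-1 in the two separate molecules and six at the saddle point; the second has eleven and eleven; in both the first count equals the number of bonds to hydrogen atoms; the first reaction has one such mode fewer at its saddle point and one bond to hydrogen that breaks, C9-H9; the second reaction has none fewer and none that breaks. The modes above 2,500 cm-1 move the first reaction's barrier by -4.3 and the second's by -0.2 kcal/mol: the first reaction's part is the lower; all other modes together move the first's by +4.1 and the second's by +0.8 kcal/mol. What the modes above 2,500 cm-1 take in the first reaction, all other modes together about give back. In this pair, as in 67 of 100 of its kind, the lower zero-point step is that of the reaction with a hydrogen among the atoms whose bonds form or break; here every pair of the kind is counted, whichever step leads, and only the two zero-point steps are compared.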